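We draw the two partners on the board. In `CC(C)/[CH:8]=[S+:2]/[O-:5]` an isopropyl group sits on C8, S2 stands in the middle, and O5 is the other end of the three-atom unit. The alkene `C/[CH:1]=[CH:9]/OC(F)(F)F` carries a methyl group on C1 and the trifluoromethoxy group on C9. Its counterpart `C/[CH:1]=[CH:9]/C(F)(F)F` has the same methyl group on C1 and the trifluoromethyl group on C9. C8-C9 and O5-C1 are the two bonds that form, so a five-membered ring closes, and C9-C1 and C8-S2 each drop to a single bond. The one change therefore sits directly on an atom that gains a bond, and everything else in the two reactions is identical.

What would one expect from these structures alone? The forecaster reasoned that the occupied orbital of the three-atom partner should pair best with a low empty orbital on the alkene. It reasoned that the trifluoromethyl group would lower that empty orbital strongly by induction. The forecaster thought that any charge building on C9 would sit right beside that group and would be stabilized well. The trifluoromethoxy group should also withdraw by induction, but its oxygen lone pair should partly donate back into the alkene. The forecaster thought this donation would be wasted because it would enrich C1, the carbon attacked by the nucleophilic oxygen. The forecaster expected the longer and floppier trifluoromethoxy group to press on the isopropyl side in the endo arrangement. The forecaster concluded that the trifluoromethyl alkene should be the more reactive partner, and it guessed a figure for the gap.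

The level is ωB97M-V/def2-TZVP//B3LYP-D3(BJ)/def2-SVP in the gas phase and the energies are given in electronic energy, unless something else is named; a barrier is counted from the separated molecules. The blind forecast that the trifluoromethyl member would have the lower barrier holds: the barrier in electronic energy above the separated molecules at ωB97M-V/def2-TZVP//B3LYP-D3(BJ)/def2-SVP in the gas phase for the trifluoromethyl member, 17.6 kcal/mol, is lower than that for the trifluoromethoxy member, 19.6 kcal/mol. As for the size of the gap, the blind forecast of 2.0 kcal/mol for the gap by which the trifluoromethyl member would lie below the other, both barriers taken in electronic energy above the separated molecules at ωB97M-V/def2-TZVP//B3LYP-D3(BJ)/def2-SVP in the gas phase, came out exactly right, which counts as a hit. Between the two members, the barrier in electronic energy above the separated molecules at ωB97M-V/def2-TZVP//B3LYP-D3(BJ)/def2-SVP in the gas phase of the trifluoromethoxy member lies 2.0 kcal/mol above that of the trifluoromethyl member.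

Now we look at the two transition states, and we need a yardstick for the bonds: by bond order is meant the Wiberg bond order in the IAO basis, at B3LYP-D3(BJ)/def2-SVP. We begin at C9, where the group sits, with C8-C9, and then we take O5-C1 at the other alkene carbon. How far has each new bond come in the two members? The two members are about the same in the mean share of their change in bond order that the two forming bonds have made, the share of its change in bond order that C8-C9 has made and the share of its change in bond order that O5-C1 has made, all at the transition state. Within the trifluoromethyl member, we can compare the pair directly: C8-C9 and O5-C1 are about equally far along at the transition state of the trifluoromethyl member.

How evenly do the two new bonds change across the pair? The synchronicity at the transition state of the trifluoromethoxy member, 0.88, is smaller than that at the transition state of the trifluoromethyl member, 0.98. Where do the saddle points lie on the path? The transition state is early in both members. And where does the step end? The reaction energy in electronic energy between the separate, relaxed molecules of the two sides at ωB97M-V/def2-TZVP//B3LYP-D3(BJ)/def2-SVP in the gas phase for the trifluoromethyl member, -39.1 kcal/mol, and that for the trifluoromethoxy member, -39.1 kcal/mol, are about the same.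

We finish on the board with a second pair of barriers, where the barrier in electronic energy above the separated molecules at B3LYP-D3(BJ)/def2-SVP in the gas phase for the trifluoromethyl member, 5.8 kcal/mol, is lower than that for the trifluoromethoxy member, 8.3 kcal/mol.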